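What is the barrier of the step `CC(C)(c1cccnc1)[C:8]#[CH:3].C[S:6][OH:4]>>CC(C)(c1cccnc1)[C:8](=[CH2:3])[S@:6](C)=[O:4]`, and on which choices does that number depend?

C3-H4 and C8-S6 form and O4-H4 breaks: two bonds are made and one is lost. C3 is the terminal alkyne carbon. C8 is the inner one, joined to the carbon that bears two methyl groups and the pyridine ring. C3-C8 is a triple bond in `C#CC(C)(C)c1cccnc1` and a double bond in `[CH2:3]=[C:8]([S@:6](C)=[O:4])C(C)(C)c1cccnc1`. S6 keeps its methyl group and its bond to O4, and in the product that bond is drawn double. The step drawn here, read from left to right, is a syn addition of a sulfenic acid to an alkyne over five centres, giving the vinyl sulfoxide.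

Four questions are open. How high is the saddle point of this step? From which starting point is that height counted? What happens to the number at other levels on the same geometries? What happens to it in another medium?

Unless something else is named, an energy here is an electronic energy at ωB97M-V/def2-TZVP on geometries from B3LYP-D3(BJ)/def2-SVP in the gas phase and a barrier is counted from the separated molecules. For the saddle point of this step, the calculation gives a barrier that comes to 9.9 kcal/mol above the separated molecules, in electronic energy at ωB97M-V/def2-TZVP//B3LYP-D3(BJ)/def2-SVP in the gas phase.

The separated molecules are one possible zero. The minimum at the reactant end of the path is the complex of `C#CC(C)(C)c1cccnc1` and `CSO`, a starting point of its own. The same saddle point carries a barrier that comes to 18.3 kcal/mol above the complex of the two partners, in electronic energy at ωB97M-V/def2-TZVP//B3LYP-D3(BJ)/def2-SVP in the gas phase. How far apart do the two zeros lie? Counted from the complex of the two partners the barrier in electronic energy at B3LYP-D3(BJ)/def2-SVP in the gas phase is 11.4 kcal/mol higher than counted from the separated molecules. The depth of the complex is no sharp number here: in a double-zeta basis close partners borrow each other's basis functions, and that lowers both the complex and the transition state by a few kcal/mol against the separated molecules.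

Now the level of theory, with every structure kept as it is and only the energy evaluated anew. Side by side, the barrier in electronic energy above the separated molecules in the gas phase, always with the saddle point and the minima on both sides as optimised at B3LYP-D3(BJ)/def2-SVP, comes to 3.7 kcal/mol at B3LYP-D3(BJ)/def2-SVP, 9.4 kcal/mol at M06-2X/6-31G(d), 12.4 kcal/mol at ωB97X-D/6-311+G(d,p) and 9.9 kcal/mol at ωB97M-V/def2-TZVP. Two of these levels can be taken one at a time. For the first, set against B3LYP-D3(BJ)/def2-SVP, M06-2X/6-31G(d)//B3LYP-D3(BJ)/def2-SVP raises the barrier, counted from the separated molecules, by 5.7 kcal/mol; both barriers are in electronic energy in the gas phase. For the second, set against B3LYP-D3(BJ)/def2-SVP, ωB97X-D/6-311+G(d,p)//B3LYP-D3(BJ)/def2-SVP raises the barrier, counted from the separated molecules, by 8.7 kcal/mol; both barriers are in electronic energy in the gas phase.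

Last comes the medium, with two continuum models for each of two solvents. For the first solvent, at B3LYP-D3(BJ)/def2-SVP, in electronic energy, a conductor-like polarizable continuum model of acetonitrile in place of the gas phase raises the barrier, counted from the separated molecules, by 3.1 kcal/mol. With the other model, at B3LYP-D3(BJ)/def2-SVP, in electronic energy, the SMD (solvation model based on density) continuum model of acetonitrile in place of the gas phase raises the barrier, counted from the separated molecules, by 3.1 kcal/mol. For the second solvent, at B3LYP-D3(BJ)/def2-SVP, in electronic energy, a conductor-like polarizable continuum model of toluene in place of the gas phase raises the barrier, counted from the separated molecules, by 1.8 kcal/mol. With its other model, at B3LYP-D3(BJ)/def2-SVP, in electronic energy, the SMD (solvation model based on density) continuum model of toluene in place of the gas phase raises the barrier, counted from the separated molecules, by 2.0 kcal/mol.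

Where does the step lead? The path has a -15.6 kcal/mol reaction energy between the minima at the two ends of the path, in electronic energy at B3LYP-D3(BJ)/def2-SVP in the gas phase. The step has a -22.0 kcal/mol reaction energy between the minima at the two ends of the path, in electronic energy at ωB97M-V/def2-TZVP//B3LYP-D3(BJ)/def2-SVP in the gas phase.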